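The forecaster thought of one thing on seeing `CC(=O)/[CH:9]=[N+:1](\C)[CH2-:6].C/[CH:3]=[CH:8]/C>>CC(=O)[C@@H:9]1[N:1](C)[CH2:6][C@@H:8](C)[C@@H:3]1C`: the two carbon ends flanking N1 should differ. As drawn, from left to right, this step is a 1,3-dipolar cycloaddition of an azomethine ylide to an alkene. Partner A is `[CH2-:6]/[N+:1](C)=[CH:9]/C(C)=O`, which bears N1, C6 and C9, and partner B is `C/[CH:3]=[CH:8]/C`, which bears C3 and C8.

I read the drawing before anything else. C9-C3 forms. C6-C8 forms. A five-membered ring closes, with one nitrogen in it. The new ring holds N1, C6, C8, C3 and C9. The drawing puts the plus charge on N1 and the minus charge on C6. N1 carries a methyl group. C6 is a bare methylene end. C9 carries the acetyl group. C3 and C8 each carry a methyl group. C3 and C8 start as the two carbons of a double bond. C3-C8 drops to a single bond, and so does N1-C9. C9 ends up bonded to N1, C3 and the acetyl carbon. I commit to that much from the structures alone.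

Now I follow the forecaster. It reasoned that C6 would be the more electron-rich end. The forecaster expected the acetyl group to pull charge away from C9. It judged that C9 would be the less willing end. The forecaster pictured partner A giving electrons to the double bond of partner B. It concluded that C6-C8 should be the shorter forming bond at the transition state. C9-C3 would stay the longer one. The forecaster reasoned that the s-cis carbonyl group on C9 would stretch C9-C3 a bit further still.

Then the height of the climb. The forecaster expected the acetyl group to stabilise partner A. It thought the methyl groups on C3 and C8 would add some cost as well. The forecaster judged that the transition state would be central, sitting midway along the path.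

Nothing in the drawing gives me a number. I stop reasoning here and open the calculation.

I take the geometry of the saddle point. The path has a single stage, and the saddle point has a single imaginary frequency of 375i cm-1. At the transition state the acetyl carbonyl group is s-cis to the reacting N1-C9 double bond.

Start with the methylene end. The optimised structure has a C6-C8 distance of 2.21 Å at the transition state. The forecast of 2.22 Å for C6-C8 proved 0.01 Å too long, which counts as a hit.

The acetyl end comes next. In the calculation I find a C9-C3 distance of 2.49 Å. The forecast of 2.40 Å for C9-C3 proved 0.09 Å too short, which counts as a hit.

What do these distances become once the ring has closed? The ring ends with a C6-C8 distance of 1.55 Å at the product end of the path and a C9-C3 distance of 1.58 Å.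

Distances leave the electrons out. By bond order is meant the Wiberg bond order in the IAO basis, by charge the IAO charge, at B3LYP-D3(BJ)/def2-SVP. The two new bonds stand with C6-C8 with a bond order of 0.37 at the transition state and C9-C3 with a bond order of 0.25. The bonds of the old framework answer with C3-C8 with a bond order of 1.53 and C6-N1 with a bond order of 1.34.

Now the progress of each forming bond. C6-C8 has made 37% of its change in bond order, and C9-C3 has made 26% of its change in bond order. The two forming bonds have made 31% of their change in bond order on average. Here I also note a synchronicity of 0.81 at the transition state. Where does that put the saddle point on the path? The blind forecast that the transition state would be central does not hold: this is an early transition state.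

Energies come last. Here the level is ωB97M-V/def2-TZVP//B3LYP-D3(BJ)/def2-SVP in the gas phase, energies are told in electronic energy and a barrier is measured from the complex of the two partners, save where something else is named. The step as a whole comes to a -46.4 kcal/mol reaction energy at ωB97M-V/def2-TZVP//B3LYP-D3(BJ)/def2-SVP in the gas phase, in electronic energy, between the minima at the two ends of the path. Bending the partners into shape has its price. The electronic distortion energy of partner A at B3LYP-D3(BJ)/def2-SVP in the gas phase, 11.9 kcal/mol, is larger than that of partner B, 9.5 kcal/mol. Against that stands an electronic interaction energy of -18.6 kcal/mol between the two distorted partners at the transition state at B3LYP-D3(BJ)/def2-SVP in the gas phase.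

Now the height itself. One set of structures, the saddle point and the minima on both sides as optimised at B3LYP-D3(BJ)/def2-SVP, gives a barrier in electronic energy above the complex of the two partners in the gas phase of 9.4 kcal/mol at B3LYP-D3(BJ)/def2-SVP, 12.1 kcal/mol at B3LYP/6-31G(d), 12.2 kcal/mol at ωB97X-D/6-311+G(d,p), 11.0 kcal/mol at ωB97X-D/def2-SVP and 11.9 kcal/mol at ωB97M-V/def2-TZVP. The blind forecast of 14.5 kcal/mol for the barrier in electronic energy above the complex of the two partners at ωB97M-V/def2-TZVP//B3LYP-D3(BJ)/def2-SVP in the gas phase proved 2.6 kcal/mol too high.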